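`O=[C:1]([NH2:6])[CH3:9].CC[CH:3]=[O:5]`

Let us write the bonds on the board before anything else. C3-C9 forms and O5-H6 forms; C9-C1 breaks and N6-H6 breaks. The six reacting atoms C1, C9, C3, O5, H6 and N6 make a ring of six atoms at the transition state. The amide `O=[C:1]([NH2:6])[CH3:9]` hands its methyl carbon C9 to the carbonyl carbon C3 of the aldehyde and its hydrogen H6 to the carbonyl oxygen O5.

Now the one change. In the ethyl member the aldehyde is `CC[CH:3]=[O:5]`, in the hydrogen member it is `[O:5]=[CH2:3]`. The varied group sits directly on C3, an atom that takes on a new bond, and next to O5. The amide is the same molecule in both, and the products are an alcohol and `N=C=O` each time.

What do we want to know? How high is each barrier? How far has each bond at and around C3 come at the saddle point? What charge sits on C3? Where do the products lie in energy?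

For the energies we fix the convention: barriers are counted from the separate reactants, each as the data set optimised it on its own; unless something else is named they are given in electronic energy, in the gas phase, at B3LYP-D3/TZVP. The energies are the RGD1 data set's own, at B3LYP-D3/TZVP; the set assigned each saddle point to its reaction with a trained classifier and reports no path followed from any of them at a DFT level; bond orders and charges are ours, at B3LYP-D3(BJ)/def2-SVP on the data set's geometries. On the two barriers, the calculation finds that going from the hydrogen member to the ethyl member raises the barrier in electronic energy at B3LYP-D3/TZVP in the gas phase (above the separate reactants, each as the data set optimised it on its own) by 7.1 kcal/mol, from 66.5 kcal/mol to 73.6 kcal/mol.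

We turn to the two saddle points, and for that we need one definition: the bond orders are of Wiberg's kind, in the IAO basis and the charges are IAO charges, at B3LYP-D3(BJ)/def2-SVP on the data set's geometries. The group stands on C3. We ask about the charge there, and the computed answer is that the charge on C3 at the transition state of the hydrogen member, 0.08 e, is more negative than that at the transition state of the ethyl member, 0.22 e. The neighbour of C3 in the ring is O5, which takes up H6. On that bond, the share of its change in bond order that O5-H6 has made at the transition state of the ethyl member, 65%, is larger than that at the transition state of the hydrogen member, 50%. The same hydrogen leaves N6, and there the share of its change in bond order that N6-H6 has made at the transition state of the ethyl member, 67%, is larger than the share of its change in bond order that H6-N6 has made at the transition state of the hydrogen member, 51%. For the nitrogen itself, the charge on N6 at the transition state of the hydrogen member, -0.51 e, is more positive than that at the transition state of the ethyl member, -0.55 e.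

What of the remaining atoms and bonds of the ring? Here the two members are about the same in the share of its change in bond order that C3-C9 has made, the share of its change in bond order that C9-C1 has made, the charge on C9, the charge on C1, the charge on H6 and the charge on O5, all at the transition state.

Within each member we can set the hydrogen transfer beside the new carbon-carbon bond. In the one case, at the transition state of the hydrogen member, H6-N6 and C3-C9 are about equally far along. In the other, N6-H6 is further along than C3-C9 at the transition state of the ethyl member, and O5-H6 is further along than C3-C9 at the transition state of the ethyl member. As to position, the transition state is central in both members.

For the product side, the reaction energy in electronic energy at B3LYP-D3/TZVP in the gas phase (between the molecules of the two sides, each as the data set optimised it on its own) for the ethyl member, 4.8 kcal/mol, is higher than that for the hydrogen member, -1.4 kcal/mol.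

Which quantity at the transition state goes along with the barrier in this pair?

In this pair the lower barrier in electronic energy at B3LYP-D3/TZVP in the gas phase goes with the smaller share of its change in bond order that O5-H6 has made at the transition state.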